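`O=[N+]([O-])c1cccc(/[N:4]=[CH:3]/[CH:5]=[CH:9]\[CH3:1])c1`

Note for later, the groups at the reacting atoms. N4 carries a phenyl ring with a nitro group meta to N4, and it has a double bond to C3. C3 has one hydrogen and is joined by a single bond to C5; C5 and C9 each have one hydrogen and share a double bond. C1 is a methyl carbon on C9, and H1 is one of its three hydrogens. The step as drawn: `O=[N+]([O-])c1cccc(/[N:4]=[CH:3]/[CH:5]=[CH:9]\[CH3:1])c1>>O=[N+]([O-])c1cccc([NH:4]/[CH:3]=[CH:5]\[CH:9]=[CH2:1])c1`. The step drawn here, read from left to right, is a [1,5] sigmatropic shift of hydrogen from a methyl group, cis to the imine carbon and facing the lone pair of nitrogen, to the nitrogen of a 1-azadiene, giving a dienamine. H1 is the atom that moves: the H1-C1 bond breaks and the H1-N4 bond forms. C3-N4 drops to a single bond and C9-C5 drops to a single bond. C5-C3 rises to a double bond and C1-C9 rises to a double bond. The product has N4 as a secondary amine nitrogen bearing the former H1, C3 and the aryl ring, and C1 as a methylene end with two hydrogens. The geometries come from B3LYP-D3(BJ)/def2-SVP; the barriers, electronic energies in the gas phase, count from the reactant at its lowest located minimum. The barrier of this step: 28.1 kcal/mol at B3LYP/def2-SVP; 26.8 kcal/mol at B3LYP-D3(BJ)/def2-SVP; the move, -1.3 kcal/mol. Computed alike, 193 steps of its class show a median move of -0.7 kcal/mol; eight of ten moves range from -1.4 kcal/mol to -0.4 kcal/mol: this step lies inside that span. What carries over to a next step computed alike is the barrier at B3LYP/def2-SVP plus the class's median, with an allowance of 0.7 kcal/mol, as an estimate of the barrier at B3LYP-D3(BJ)/def2-SVP: it held in eight of ten or more of these steps. If nothing is added, this step's barrier at B3LYP/def2-SVP is 1.3 kcal/mol off the one at B3LYP-D3(BJ)/def2-SVP; the class's median added gives a sum of 27.4 kcal/mol, 0.6 kcal/mol away: within the allowance. This step is one of the 193 steps counted.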